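Student: How high is the barrier when a methanol carbon-hydrogen bond adds across the ring bond of this formyl aziridine, and what does the saddle point look like?

Tutor: Let me begin with a forecaster who saw nothing but the drawn structures. The forecaster thought at once of a four-centre exchange, and it reasoned that such an arrangement should be costly. To the forecaster the hydrogen would have to shift between two centres that are themselves swapping partners, with poor orbital alignment expected throughout.

Here is what anyone can read off the drawings. The reactants are `O=C[N:7]1C[CH:8]1O` and `O[CH3:5]`, and the single product is `O=C[NH:7]C[CH:8](O)[CH2:5]O`. In the first reactant N7 bears a formyl group and sits in a three-membered ring with C8, which bears a hydroxyl group. Between reactants and product four bonds change. C5-H5 breaks and N7-H5 forms. C8-N7 breaks, which opens the ring, and C8-C5 forms. The reacting atoms H5, C5, C8 and N7 make a ring of four at the saddle point.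

The forecaster argued that several features should help. It reasoned that opening the small ring should make the loss of the ring bond cheaper than in an ordinary amine. The forecaster held that the formyl group would weaken the bond from nitrogen to the ring carbon. The forecaster thought the two hydroxyl groups would also ease matters at their own carbons. Even so, the forecaster concluded that these aids would trim the cost of a four-centre exchange and that the step should remain hard. On the geometry, the forecaster pictured the hydrogen roughly equally shared between carbon and nitrogen. It reasoned that the heavy atoms would need to rearrange before the hydrogen could finish its shift, so it expected a central transition state.

Now the calculation, geometry first. The saddle point shows 2.43 Å for C8-C5 and 1.42 Å for N7-H5 and 1.31 Å for C5-H5 and 2.36 Å for C8-N7 at the transition state. To say how much of each bond is there we need a convention: the bond orders are of Wiberg's kind, in the IAO basis and the charges are IAO charges, at B3LYP-D3(BJ)/def2-SVP on the data set's geometries. For the two bonds to the hydrogen the calculation gives a bond order of 0.53 for C5-H5 at the transition state and a bond order of 0.36 for N7-H5. For the two heavy-atom bonds it gives a bond order of 0.15 for C8-N7 and a bond order of 0.25 for C8-C5. On how far each of the ring-opening pair has come: C8-N7 has made 82% of its change in bond order, and C8-C5 has made 26% of its change in bond order. For the hydrogen pair, C5-H5 and N7-H5 are about equally far along at the transition state. Over the whole set, the four forming and breaking bonds have made 48% of their change in bond order on average at the transition state. The calculation also gives a synchronicity of 0.76 at the transition state.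

The charges at the four reacting atoms come next. The calculation puts -0.42 e on N7 at the transition state and 0.22 e on C8. On the methanol side it puts -0.25 e on C5 and 0.19 e on H5.

Your question about the height needs a convention as well: barriers are counted from the separate reactants, each as the data set optimised it on its own; unless something else is named they are given in electronic energy, in the gas phase, at B3LYP-D3/TZVP. The energies are the RGD1 data set's own, at B3LYP-D3/TZVP; the set assigned the saddle point to this reaction with a trained classifier and reports no path followed from it at a DFT level; bond orders and charges are ours, at B3LYP-D3(BJ)/def2-SVP on the data set's geometries. With that settled, the calculation gives a 42.2 kcal/mol barrier in electronic energy at B3LYP-D3/TZVP in the gas phase (above the separate reactants, each as the data set optimised it on its own). For the balance between the two sides it gives a reaction energy of -51.4 kcal/mol in electronic energy at B3LYP-D3/TZVP in the gas phase (between the molecules of the two sides, each as the data set optimised it on its own). The way back from the open-chain product has a 93.6 kcal/mol reverse barrier in electronic energy at B3LYP-D3/TZVP in the gas phase (above the product as the data set optimised it on its own).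

Now we can go through the guesses one at a time. On the height: the blind forecast of 52.0 kcal/mol for the barrier in electronic energy at B3LYP-D3/TZVP in the gas phase (above the separate reactants, each as the data set optimised it on its own) came out 9.8 kcal/mol too high. On the bond that the hydrogen gives up: the blind forecast of 1.38 Å for C5-H5 at the transition state came out 0.07 Å too long, which counts as a hit. On the bond that the hydrogen makes: the forecast of 1.30 Å for N7-H5 came out 0.12 Å too short, which counts as a hit. On the character of the saddle point: the blind forecast that the transition state would be central holds: the transition state is central.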